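`[CH2:3]=[CH:6][CH:1]=[O:4].CCO[CH:8]=[CH2:2]>>CCO[C@H:8]1[CH2:3][CH:6]=[CH:1][O:4][CH2:2]1`

`FC(F)(F)[C:1]([CH:6]=[CH2:3])=[O:4].CCO[CH:8]=[CH2:2]>>CCO[C@H:8]1[CH2:3][CH:6]=[C:1](C(F)(F)F)[O:4][CH2:2]1`

Read from left to right, both reactions drawn here are of one class: each is a hetero-Diels-Alder reaction of a heterodiene with an alkene.

A single change separates the two structures: the hydrogen on C1 of the formyl member is replaced by a trifluoromethyl group in the trifluoroacetyl member. The heterodiene of the formyl member is acrolein, an aldehyde with the atom chain C3, C6, C1, O4 and a double bond at each end of that chain. The heterodiene of the trifluoroacetyl member is the corresponding ketone, with the same chain and the trifluoromethyl group bonded to the carbonyl carbon C1. The alkene in both members is ethyl vinyl ether, whose double bond joins the methylene end C2 to C8, the carbon that bears the ethoxy group. In both reactions two bonds form, C3-C8 and O4-C2. C3-C6, C1-O4 and C8-C2 each drop to a single bond, and C6-C1 rises to a double bond. C1, the carbon with the changed group, forms no new bond and is directly bonded to O4, one end of O4-C2. Each product is a dihydropyran, a six-membered ring of C8, C3, C6, C1, O4 and C2, with the ethoxy group on C8. In the product of the trifluoroacetyl member, the trifluoromethyl group stands on C1, beside the ring oxygen O4.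

The energies at both levels rest on the geometries optimised at B3LYP-D3(BJ)/def2-SVP; the zero of both barriers is the separated molecules; all barriers here are electronic energies in the gas phase; no lower barrier is named where the two lie within 1.0 kcal/mol. At M06-2X/def2-TZVP, the formyl member has a barrier of 31.0 kcal/mol and the trifluoroacetyl member one of 25.2 kcal/mol; the gap is 5.8 kcal/mol, and the lower barrier is the trifluoroacetyl member's. At ωB97M-V/def2-TZVP the barrier is 31.7 kcal/mol for the formyl member and 25.8 kcal/mol for the trifluoroacetyl member, a gap of 5.9 kcal/mol with the trifluoroacetyl member as the lower. The barriers move by +0.7 kcal/mol for the formyl member and by +0.6 kcal/mol for the trifluoroacetyl member between M06-2X/def2-TZVP and ωB97M-V/def2-TZVP; with its sign, as the trifluoroacetyl member's barrier less the formyl member's, the gap reads -5.8 kcal/mol and then -5.9 kcal/mol: a move of 0.1 kcal/mol. Among 112 counted pairs that 141 reactions of the class form, 0.4 kcal/mol is the median size of a barrier's move and 0.3 kcal/mol that of a gap's; eight of ten gaps move by 0.4 kcal/mol or less; of the 69 pairs whose gap is called at M06-2X/def2-TZVP, the order is kept at ωB97M-V/def2-TZVP by 66, turned round by none and too close to call for 3; this pair is one of those counted. Where a further pair of the class comes in, carry the gap over from M06-2X/def2-TZVP to ωB97M-V/def2-TZVP unchanged and allow 0.4 kcal/mol, which covers eight cases of ten; a barrier by itself moves by 0.4 kcal/mol in the median, more than a gap (0.3 kcal/mol) but less than twice as far; how true either level is lies outside these numbers. Here the gap moves by 0.1 kcal/mol and so lies within the 0.4 kcal/mol that eight of ten keep; the pair's order holds: the trifluoroacetyl member has the lower barrier at M06-2X/def2-TZVP and at ωB97M-V/def2-TZVP.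

How often such an estimate holds was counted on some computed cases of the class; for further cases it may hold less often.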